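Let us put one member on the board, `CCC(=O)C[S:9][O:6][CH2:2][C:8]#[CH:5]>>CCC(=O)C[S@:9]([CH:5]=[C:8]=[CH2:2])=[O:6]`, and begin with the bonds that have to change. C5-S9 is the new bond and it forms; C2-O6 breaks. Three neighbouring bonds change as drawn: C8-C2 rises to a double bond, O6-S9 rises to a double bond, and C5-C8 goes from a triple to a double bond. We follow the atoms around: S9 is joined to O6, O6 to C2, C2 to C8, C8 to C5, and the new bond from C5 to S9 closes the loop. The reacting atoms form a ring of five atoms at the transition state, in all eight members. C8 stands between C5 and C2 and keeps both neighbours, and the drawn product has these three carbons in a row, joined by two double bonds.

What differs from member to member? Only the group beyond S9. Every member has a methylene carbon on S9, and the varied group stands on that methylene carbon, outside the five reacting atoms. The same single carbon separates the varied group from S9 in all eight. C5 and S9 are the partners in the new bond throughout, and C2 and O6 the partners in the bond that breaks.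

We can sort the eight into three groups as drawn. The isobutyl, cyclopentyl and propyl members bring saturated carbon and hydrogen alone: `C#CCOSCCC(C)C`, `C#CCOSCC1CCCC1` and `C#CCOSCCCC`. The 3-(trifluoromethyl)phenyl and pentafluorophenyl members put a benzene ring on the methylene carbon: `C#CCOSCc1cccc(C(F)(F)F)c1` and `C#CCOSCc1c(F)c(F)c(F)c(F)c1F`. One of those rings carries a single trifluoromethyl group, and the other carries fluorine on all five free ring positions. The propanoyl, methoxycarbonyl and trifluoroacetyl members put a carbonyl carbon there, as in `C#CCOSCC(=O)OC` and `C#CCOSCC(=O)C(F)(F)F`. That carbonyl carbon bears an ethyl group, a methoxy group or a trifluoromethyl group.

So the questions on the board are these. How high is the climb for each of the eight? Which other quantity changes from member to member along with it? How far have the bonds come at the transition state, and how far apart do the reacting atoms stand there?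

Before any number goes up, we agree on terms: unless something else is named, an energy here is an electronic energy at ωB97M-V/def2-TZVP on geometries from B3LYP-D3(BJ)/def2-SVP in the gas phase, and a barrier is counted from the reactant at its lowest located minimum. We take the members in pairs, across our three groups. We start with a carbonyl member beside a saturated one: the barrier in electronic energy above the reactant at its lowest located minimum at ωB97M-V/def2-TZVP//B3LYP-D3(BJ)/def2-SVP in the gas phase for the propanoyl member, 24.6 kcal/mol, is higher than that for the isobutyl member, 22.7 kcal/mol. Now we set a saturated member beside a benzene-ring member: the barrier in electronic energy above the reactant at its lowest located minimum at ωB97M-V/def2-TZVP//B3LYP-D3(BJ)/def2-SVP in the gas phase for the 3-(trifluoromethyl)phenyl member, 24.2 kcal/mol, is higher than that for the cyclopentyl member, 22.7 kcal/mol. The next pair joins a benzene-ring member and a carbonyl member: the barrier in electronic energy above the reactant at its lowest located minimum at ωB97M-V/def2-TZVP//B3LYP-D3(BJ)/def2-SVP in the gas phase for the methoxycarbonyl member, 21.8 kcal/mol, is lower than that for the pentafluorophenyl member, 23.6 kcal/mol. The final pair is again a carbonyl member and a saturated one: the barrier in electronic energy above the reactant at its lowest located minimum at ωB97M-V/def2-TZVP//B3LYP-D3(BJ)/def2-SVP in the gas phase for the trifluoroacetyl member, 24.3 kcal/mol, is higher than that for the propyl member, 22.5 kcal/mol. Over all eight we have a range of 2.8 kcal/mol between the lowest and the highest value of the barrier in electronic energy above the reactant at its lowest located minimum at ωB97M-V/def2-TZVP//B3LYP-D3(BJ)/def2-SVP in the gas phase in the series.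

One molecule goes in and one comes out in each member, and that gives us a reaction energy to write beside each climb. Does the reaction energy change along with the barrier? In rising order of the reaction energy in electronic energy between the separate, relaxed molecules of the two sides at ωB97M-V/def2-TZVP//B3LYP-D3(BJ)/def2-SVP in the gas phase: the methoxycarbonyl member, -5.2 kcal/mol, and the 3-(trifluoromethyl)phenyl member, -4.9 kcal/mol, and the isobutyl member, -4.7 kcal/mol, and the pentafluorophenyl member, -4.3 kcal/mol, and the propyl member, -4.3 kcal/mol, and the propanoyl member, -4.2 kcal/mol, about the same; the cyclopentyl member, -2.8 kcal/mol; the trifluoroacetyl member, -1.3 kcal/mol. Across the series the barrier in electronic energy above the reactant at its lowest located minimum at ωB97M-V/def2-TZVP//B3LYP-D3(BJ)/def2-SVP in the gas phase shows no usable straight-line relation with the reaction energy in electronic energy between the separate, relaxed molecules of the two sides at ωB97M-V/def2-TZVP//B3LYP-D3(BJ)/def2-SVP in the gas phase.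

We turn from energies to the changing bonds. By bond order is meant the Wiberg bond order in the IAO basis, at B3LYP-D3(BJ)/def2-SVP. Where does the saddle point stand between the two ends of the step? The transition state is central in all eight members. Each of our three groups gets one look. Among the saturated members, C5-S9 has made 52% of its change in bond order at the transition state of the isobutyl member, and C2-O6 has made 49% of its change in bond order. At the transition state of the isobutyl member, C5-S9 and C2-O6 are about equally far along, and C5-S9 and C2-O6 are about equally far along at the transition state of the propyl member. A benzene-ring member comes next: C5-S9 has made 44% of its change in bond order at the transition state of the 3-(trifluoromethyl)phenyl member, and C2-O6 has made 47% of its change in bond order. C2-O6 and C5-S9 are about equally far along at the transition state of the 3-(trifluoromethyl)phenyl member. Among the carbonyl members, C5-S9 has made 45% of its change in bond order at the transition state of the trifluoroacetyl member, and C2-O6 has made 56% of its change in bond order.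

How evenly do the two bonds change? For those three members the calculation has a synchronicity of 0.97 at the transition state of the isobutyl member, a synchronicity of 0.96 at the transition state of the 3-(trifluoromethyl)phenyl member and a synchronicity of 0.89 at the transition state of the trifluoroacetyl member. Beside them we write a synchronicity of 0.94 at the transition state of the propanoyl member, a synchronicity of 0.94 at the transition state of the methoxycarbonyl member and a synchronicity of 0.92 at the transition state of the pentafluorophenyl member. The board is complete with a synchronicity of 0.97 at the transition state of the propyl member and a synchronicity of 0.96 at the transition state of the cyclopentyl member.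

Two lengths can be read at each saddle point, one for the bond that forms and one for the bond that breaks. The optimised structures have C5-S9 at 2.34 Å and C2-O6 at 1.91 Å at the transition state of the propanoyl member, C5-S9 at 2.28 Å and C2-O6 at 1.87 Å at the transition state of the isobutyl member and C5-S9 at 2.27 Å and C2-O6 at 1.86 Å at the transition state of the cyclopentyl member. Next on the board come C5-S9 at 2.36 Å and C2-O6 at 1.86 Å at the transition state of the 3-(trifluoromethyl)phenyl member, C5-S9 at 2.38 Å and C2-O6 at 1.90 Å at the transition state of the pentafluorophenyl member and C5-S9 at 2.31 Å and C2-O6 at 1.95 Å at the transition state of the methoxycarbonyl member. The remaining two have C5-S9 at 2.36 Å and C2-O6 at 1.97 Å at the transition state of the trifluoroacetyl member and C5-S9 at 2.28 Å and C2-O6 at 1.87 Å at the transition state of the propyl member.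

Does the C2-O6 distance at the transition state go along with the barrier here?
Among the eight members, in six of the nine pairs that differ in both, the lower barrier in electronic energy above the reactant at its lowest located minimum at ωB97M-V/def2-TZVP//B3LYP-D3(BJ)/def2-SVP in the gas phase goes with the shorter C2-O6 distance at the transition state, in the other three with the longer: the two do not go one way together; in five further pairs the barrier differs though that distance does not.
Now the C5-S9 distance.
Among the eight members, in every pair that differs in both, the lower barrier in electronic energy above the reactant at its lowest located minimum at ωB97M-V/def2-TZVP//B3LYP-D3(BJ)/def2-SVP in the gas phase goes with the shorter C5-S9 distance at the transition state; in one further pair the barrier differs though that distance does not.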